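Begin at the reactant end of the path, with the reaction as drawn: `CC(C)/[CH:9]=[S+:3]/[O-:6].CO/[CH:8]=[CH:5]\C>>CO[C@@H:8]1[O:6][S:3][C@@H:9](C(C)C)[C@@H:5]1C`. On the left stands the sulfine. C9 carries the isopropyl group and one hydrogen and is double-bonded to S3. S3 carries a formal plus charge and is bonded to O6, which carries a formal minus charge. The alkene has a double bond between C5 and C8, with a methyl group on C5 and a methoxy group on C8. On the right stands a single molecule, a ring of five atoms: C9, S3, O6, C8 and C5, in that order around it. The three groups stay on the carbons that held them. Two bonds form, C9-C5 and O6-C8. C9-S3 drops to a single bond, and C5-C8 drops to a single bond.

The step drawn here, read from left to right, is a 1,3-dipolar cycloaddition of a sulfine (a thiocarbonyl oxide) to an alkene. This sulfine has two forms, and this step starts from the one with the larger group on carbon across from the oxygen; its barrier and reaction energy count from that form alone.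

The drawing tells me what joins to what; the height of the way there and the timing of the two new bonds are still open. For the numbers below, the setting, unless another is named: electronic energy, B3LYP-D3(BJ)/def2-SVP, the gas phase, with a barrier measured from the complex of the two partners. Throughout, by bond order is meant the Wiberg bond order in the IAO basis.

On the path itself, look at the gap between C9 and C5 and the gap between O6 and C8. 2% of the way along the stretch of the path in which the bonds change, the electronic energy at B3LYP-D3(BJ)/def2-SVP in the gas phase lies 6.9 kcal/mol above the complex of the two partners; C9-C5 measures 2.69 Å (bond order 0.07), O6-C8 measures 2.72 Å (0.05).

Where does the transition state lie? The transition state lies at 39% of the stretch of the path in which the bonds change. How far have the bond changes come there? Judged by how far the bond changes have come at the transition state, 32% on average (under 40% early, over 60% late), the transition state is early; the per cent of the stretch says where it lies on the way, which is another measure. How high does the path go? In the calculation the climb comes out as a barrier of 13.8 kcal/mol above the complex of the two partners, in electronic energy at B3LYP-D3(BJ)/def2-SVP in the gas phase. Beside it stands a barrier of 21.0 kcal/mol above the complex of the two partners, in electronic energy at ωB97M-V/def2-TZVP//B3LYP-D3(BJ)/def2-SVP in the gas phase.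

C9 and C5 are the pair to watch from here, with O6 and C8 beside them. Which of the two new bonds has come further at the transition state? C9-C5 is further along than O6-C8 at the transition state. Do C9-C5 and O6-C8 change together or one after the other? Along the path O6-C8 lags behind C9-C5. C9-C5 is half changed at 44% of the stretch of the path in which the bonds change, while O6-C8 is half changed at 63% of that stretch. The path has a single stage.

Now back to the same two pairs of atoms, C9 with C5 and O6 with C8. 98% of the way along the stretch of the path in which the bonds change, the electronic energy at B3LYP-D3(BJ)/def2-SVP in the gas phase lies 29.3 kcal/mol below the complex of the two partners; C9-C5 measures 1.56 Å (bond order 0.98), O6-C8 measures 1.56 Å (0.85).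

The path goes on beyond the point at 98% of that stretch: the energy there is still 11.5 kcal/mol above the minimum at the product end of the path. The step has a reaction energy that comes to -40.8 kcal/mol between the minima at the two ends of the path, in electronic energy at B3LYP-D3(BJ)/def2-SVP in the gas phase. Oxidised sulfur needs a larger basis than def2-SVP. This step's reaction energy is better taken from ωB97M-V/def2-TZVP, which on the same geometries gives -35.8 kcal/mol.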